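The opening thought on seeing the structures was of charge: `c1c(ccc(OC)c1)NC(=O)CC[N:1]1Cc2c(cccc2)CC1.CNC(=O)[CH2:7][Cl:3]>>CNC(=O)[CH2:7][N@+:1]1(CCC(=O)Nc2ccc(OC)cc2)CCc2ccccc2C1.[Cl-:3]`

In kind, the step is a halide displacement at carbon by a tertiary amine.

On the left, N1 sits in a six-membered ring and is bonded to three carbons, while C7 of the chloroacetamide carries Cl3 and stands next to the amide carbonyl. On the right, N1 is bonded to four carbons and bears a formal positive charge, and Cl3 is a chloride ion.

The forecaster reasoned that N1 would come in at the back of C7 as the chloride left. It reasoned that two neutral partners would thereby become a cation and an anion. The forecaster argued that nothing around the two molecules would ease this separation of charge, so it expected a late transition state with much of the charge transfer done. The forecaster thought the amide carbonyl next to C7 would help the attack. It expected the amide hydrogens of both partners to reach the departing chloride and steady its growing negative charge. Part of that contact should exist in the reactants, so the gain should be partial. The forecaster judged that N1 would be fairly hindered, but that the ring and the primary carbon would keep this cost moderate. From these points it arrived at a figure for the barrier. The forecaster expected the C7-Cl3 bond to be clearly stretched at the saddle point, with the late character eased by the support to the chloride. It expected N1-C7 to remain clearly longer there than in the product.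

How high is the climb, and what do the two bonds look like at the top?

Behind the energies and coordinates stands a neural network potential named OrbMol v2. Gas-phase electronic energy is meant, counted from the complex of the two partners, unless said otherwise.

The substrate and the chloroacetamide face a 30.5 kcal/mol barrier. The blind guess of 20.0 kcal/mol for the barrier lies 10.5 kcal/mol under the calculated value. The path was followed from a single initial conformer.

Next comes the geometry of the saddle point. GFN2-xTB yielded both the charges and the Wiberg bond orders. The three reacting atoms make an angle N1-C7-Cl3 of 170° in the transition state. The two changing bonds appear there as N1-C7 with a bond order of 0.38 in the transition state and C7-Cl3 with a bond order of 0.48.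

The bond that forms is N1-C7. The product has N1-C7 of length 1.51 Å at the product end, and the saddle point has N1-C7 of length 2.01 Å in the transition structure. The forecast of 2.03 Å for N1-C7 is 0.02 Å longer than the calculated value.

The bond that breaks is C7-Cl3. The reactant has a C7-Cl3 length of 1.79 Å at the reactant end, and the saddle point has C7-Cl3 of length 2.33 Å at the saddle. The guess of 2.32 Å for C7-Cl3 is 0.01 Å shorter than the calculated value. The potential aims to copy ωB97M-V in def2-TZVPD.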